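How high is the barrier for `N#CC[N+:7]#[C-:5].CO[c:9]1[n:2][n:10][c:1](OC)[n:3][n:6]1>>CO[C@:9]12[C:5](=[N:7]CC#N)[C@:1](OC)([N:10]=[N:2]1)[N:3]=[N:6]2`, and what does its transition state look like?

On seeing the structures the forecaster thought of the isocyanide carbon C5 as a carbene-like centre with a lone pair to give and a vacant orbital to take electrons back from the ring.

The step drawn here, read from left to right, is a [4+1] cycloaddition of an isocyanide to a 1,2,4,5-tetrazine. Partner A is `[C-:5]#[N+:7]CC#N`, which bears C5 and N7, and partner B is `CO[c:9]1[n:2][n:10][c:1](OC)[n:3][n:6]1`, which bears C1, N2, N3, N6, C9 and N10.

Let us read the drawing together before going on. C1 and C9 each carry a methoxy group, and N7 carries the cyanomethyl group. Two bonds form, C5-C9 and C5-C1, and C5 ends up as a one-atom bridge between C1 and C9. In the product N3 and N6 are joined by a double bond, and so are N2 and N10, while C5-N7 has dropped from a triple to a double bond and the C-N bonds of the former tetrazine ring are single.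

Now follow the forecaster's line of thought. The forecaster reasoned that C1 and C9 would be the electrophilic sites of the ring. It reasoned that the two methoxy groups would donate into the ring and raise the barrier. It reasoned that the cyanomethyl group would dampen the nucleophilicity of C5 and push the barrier up further. The forecaster concluded that the barrier would stand above that of the most reactive tetrazines.

For the shape of the transition state, the forecaster expected a distinctly asynchronous structure because C5 would use a filled and an empty orbital. The lone pair of C5 should engage one ring carbon first, and that contact should already be a partial bond while the other stays long. The forecaster judged the choice between the two ring carbons arbitrary and assumed that C5-C1 would be the shorter contact. The forecaster concluded that the transition state would be central.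

Now let us turn to the calculation, beginning with the saddle point itself, which has a single imaginary frequency of 335i cm-1. Along the path the bonds change in one stage.

Take the forming bonds one at a time. The optimised structure has a C5-C1 distance of 1.94 Å at the transition state. The forecast of 2.05 Å for C5-C1 came out 0.11 Å too long, which counts as a hit. The other forming bond appears as a C5-C9 distance of 2.05 Å. The forecast of 2.55 Å for C5-C9 came out 0.50 Å too long. Further on, the path arrives at a C5-C1 distance of 1.56 Å at the product end of the path and a C5-C9 distance of 1.57 Å.

Next come the bond orders: the bond orders are of Wiberg's kind, in the IAO basis and the charges are IAO charges, at B3LYP-D3(BJ)/def2-SVP. Between the ring nitrogens the calculation has N6-N3 with a bond order of 1.64 at the transition state and N10-N2 with a bond order of 1.56. The two forming bonds appear as C5-C1 with a bond order of 0.42 and C5-C9 with a bond order of 0.36. C5-C1 stands at 49% of its change in bond order, and C5-C9 stands at 43% of its change in bond order. On average the two forming bonds stand at 46% of their change in bond order, with a synchronicity of 0.93 at the transition state. Of the stretching of the two forming bonds in the imaginary mode, C5-C1 makes up 61%. The blind forecast that the transition state would be central holds: the saddle point is central.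

That leaves the energy, the part of your question still open. What follows is electronic energy at ωB97M-V/def2-TZVP on geometries from B3LYP-D3(BJ)/def2-SVP in the gas phase, with each barrier counted from the complex of the two partners, wherever nothing else is named. Across the whole step the calculation has a reaction energy of 8.4 kcal/mol in electronic energy between the minima at the two ends of the path at ωB97M-V/def2-TZVP//B3LYP-D3(BJ)/def2-SVP in the gas phase. The cost of reaching the saddle point can be split by partner. The 2.6 kcal/mol of electronic energy to distort partner A, the 32.6 kcal/mol of electronic energy to distort partner B and the electronic interaction energy of -16.8 kcal/mol between them add up to the barrier of 18.4 kcal/mol in electronic energy above the separated molecules at B3LYP-D3(BJ)/def2-SVP in the gas phase. The figure you asked for is a 31.0 kcal/mol barrier in electronic energy above the complex of the two partners at ωB97M-V/def2-TZVP//B3LYP-D3(BJ)/def2-SVP in the gas phase. The blind forecast of 20.0 kcal/mol for the barrier in electronic energy above the complex of the two partners at ωB97M-V/def2-TZVP//B3LYP-D3(BJ)/def2-SVP in the gas phase came out 11.0 kcal/mol too low.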